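What can be read off the drawn structures alone? The reactant `CC1([CH2:4][CH2:8][NH2:6])CO1` has a ring of three atoms, an epoxide, whose quaternary carbon carries a methyl group and the methylene C4. C4 is bonded to C8, and C8 bears the amino nitrogen N6 and the hydrogen H8. The products are `[NH2+:6]=[CH-:8]` and `CC1([CH3:4])CO1`. Two bonds break and one forms: C4-C8 breaks, C8-H8 breaks, and C4-H8 forms. C8 gives up both a carbon neighbour and a hydrogen, and keeps N6 beside it.

What would one guess without a computer? The forecaster reasoned that the lone pair on nitrogen would support the emerging carbene carbon, and that this support should make the step cheaper than loss of an unsubstituted methylene. It thought the epoxide would act only as a remote alkyl group. The forecaster concluded that the barrier should be set by the cost of giving up a carbon-carbon and a carbon-hydrogen bond against only partial gain in the bond to nitrogen. The forecaster pictured the reverse insertion as a carbene reaching for the hydrogen while the two carbons would still be apart. Seen from the amine, it expected a very long C4-C8 and an only moderately stretched C8-H8, with the carbon-carbon bond further along in loss of bond order.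

Bond orders (Wiberg, IAO basis) and IAO charges are ours, at B3LYP-D3(BJ)/def2-SVP on the geometries of the RGD1 data set. The saddle point and the energies are that set's own: electronic energies at B3LYP-D3/TZVP in the gas phase, each side as the set optimised it, each molecule on its own. The set assigned the saddle point to this reaction with a trained classifier, and it reports no path followed from it at a DFT level.

How long are the three bonds of the three-membered ring of reacting atoms? The optimised saddle point has C4-H8 at 1.52 Å and C8-H8 at 1.20 Å and C4-C8 at 2.39 Å at the transition state. On the carbon-carbon distance: the forecast of 2.15 Å for C4-C8 is 0.24 Å shorter than the calculated value. The forecast of 1.32 Å for C8-H8 is 0.12 Å longer than the calculated value and counts as a hit.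

Lengths of unlike bonds are hard to set against each other, so how far has each come in bond order? In shares of the change, C4-C8 has made 52% of its change in bond order, and C8-H8 has made 30% of its change in bond order. For the pair of breaking bonds, the blind forecast that C4-C8 would be further along than C8-H8 at the transition state holds: at the transition state, C4-C8 is further along than C8-H8. The new bond to hydrogen needs its own number: C4-H8 has made 29% of its change in bond order at the transition state. What of the bond to nitrogen, which is neither made nor broken? The analysis shows C8-N6 with a bond order of 1.41. Where does that place the saddle point overall? The three forming and breaking bonds have made 37% of their change in bond order on average, and the saddle point is early.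

How high is the climb? The calculation finds a barrier above the reactant that comes to 72.9 kcal/mol. As to that height, the blind forecast of 75.0 kcal/mol for the barrier lies 2.1 kcal/mol over the calculated value. How do the two sides compare? Between them stands a 53.5 kcal/mol reaction energy. For the way back there remains a 19.4 kcal/mol reverse barrier above the separate products.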